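What could the forecaster see? Only the drawn structures, the list of bonds that change, and the question. It saw no energy, no distance, no bond order. I start from the same place.

The reactant is `C/[N:3]=[C:4](\C)[N:2](O)[C:7](C)=O`. The product is `C[N:3]([C:7](C)=O)/[C:4](C)=[N:2]/O`. I read the labels. C7 is the carbonyl carbon of the acetyl group. It sits on N2, and N2 also carries the hydroxy group. N2 is bonded to C4. C4 is double-bonded to N3, and N3 carries a methyl group. In the product the acetyl group sits on N3. So N2-C7 breaks and C7-N3 forms. In the drawing, N2-C4 rises to a double bond and C4-N3 drops to a single bond. The reacting atoms are N2, C4, N3 and C7. That makes a ring of four atoms at the transition state. I commit to that and move on.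

Now the forecast. The forecaster pictured a single four-centre passage of the acetyl group from one nitrogen to the other. It reasoned that the hydroxy group should make N2 a poor donor toward the acyl group and a reasonable leaving group. It thought the lone pair on N3 should make that nitrogen a competent nucleophile. The forecaster argued that squeezing four atoms into a ring and disrupting amide conjugation should cost energy, so the barrier was expected to be no low one. It reasoned that the barrier should also stay short of extreme, since both partners would already be in place. The forecaster judged the geometry symmetric-looking, so the transition state was expected to be central. It expected the forming bond to be somewhat longer than the breaking one at the saddle point.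

Next, the calculation. I begin with distances. At the start the calculation gives N2-C7 at 1.40 Å at the reactant end of the path. At the saddle point it gives C7-N3 at 1.80 Å and N2-C7 at 1.70 Å at the transition state. The new bond ends as C7-N3 at 1.40 Å at the product end of the path.

How far along are the two bonds? One convention is needed: by bond order is meant the Wiberg bond order in the IAO basis, by charge the IAO charge, at B3LYP-D3(BJ)/def2-SVP. The calculation gives a bond order of 0.50 for C7-N3 at the transition state and a bond order of 0.60 for N2-C7. The two bonds inside the amidine unit show a bond order of 1.32 for N2-C4 and a bond order of 1.50 for C4-N3. As for progress, on average the two forming and breaking bonds stand at 45% of their change in bond order. And N2-C7 and C7-N3 are about equally far along at the transition state.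

Now the energy. The convention: barriers are counted from the minimum at the reactant end of the path; unless something else is named they are given in electronic energy, in the gas phase, at ωB97M-V/def2-TZVP//B3LYP-D3(BJ)/def2-SVP. The calculation gives a barrier of 22.2 kcal/mol in electronic energy above the minimum at the reactant end of the path at ωB97M-V/def2-TZVP//B3LYP-D3(BJ)/def2-SVP in the gas phase. Across the whole step it gives a reaction energy of -16.1 kcal/mol in electronic energy between the minima at the two ends of the path at ωB97M-V/def2-TZVP//B3LYP-D3(BJ)/def2-SVP in the gas phase.

I go item by item. On the position of the saddle point: the blind forecast that the transition state would be central holds: this is a central transition state. On the forming bond: the blind forecast of 2.00 Å for C7-N3 at the transition state came out 0.20 Å too long. On the breaking bond: the forecast of 1.88 Å for N2-C7 came out 0.18 Å too long. On the barrier: the blind forecast of 31.0 kcal/mol for the barrier in electronic energy above the minimum at the reactant end of the path at ωB97M-V/def2-TZVP//B3LYP-D3(BJ)/def2-SVP in the gas phase came out 8.8 kcal/mol too high.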